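In `CC(C)(C)[CH:8]=[N+:6]=[N-:5].FC(F)(F)[C:7]#[CH:2]>>CC(C)(C)[C@@H:8]1[N:6]=[N:5][C:7](C(F)(F)F)=[CH:2]1` two bonds have to be made, C8-C2 and N5-C7, and no atom leaves either molecule. As drawn, from left to right, this step is a 1,3-dipolar cycloaddition of a diazo compound to an alkyne.

The diazo compound holds its three reacting atoms in a row: C8, N6 and N5. C8 bears a tert-butyl group and one hydrogen. N6 carries the formal plus charge and N5 the formal minus charge, and C8-N6 and N6-N5 are both drawn as double bonds. The alkyne is a terminal one: C2 bears a hydrogen, C7 bears the trifluoromethyl group, and the two carbons are joined by the triple bond C2-C7.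

The labels fix which end meets which. C8, the carbon of the diazo compound, joins C2, the alkyne carbon with the hydrogen. N5, the terminal nitrogen, joins C7, the alkyne carbon with the trifluoromethyl group. C8-N6 drops to a single bond. C2-C7 drops to a double bond. N6-N5 is drawn as a double bond on both sides of the arrow, and the formal charges on N6 and N5 are gone in the product.

The product is a neutral ring of five atoms, closed by the two new bonds, with one nitrogen-nitrogen and one carbon-carbon double bond in it. C8 is now a saturated ring carbon of defined configuration as drawn, bearing the tert-butyl group and its hydrogen. C7 holds the trifluoromethyl group and N5, and C2 keeps its hydrogen.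

Counted from the separated molecules: electronic energies, gas phase, geometries from B3LYP-D3(BJ)/def2-SVP throughout. 5.2 kcal/mol at B3LYP-D3(BJ)/def2-SVP, 7.5 kcal/mol at B3LYP-D3(BJ)/def2-TZVP: this step's barrier moves by +2.3 kcal/mol between the two. Among the 226 steps of its class computed alike the median move is +2.8 kcal/mol; between +1.8 kcal/mol and +4.6 kcal/mol lie eight of ten: this step lies inside that span. What to allow for on a next step of this class computed alike: 1.8 kcal/mol around the barrier at B3LYP-D3(BJ)/def2-SVP with the class's median added, as in eight of ten or more of these steps. Held against this step: the sum, 8.0 kcal/mol, lies 0.5 kcal/mol from the barrier at B3LYP-D3(BJ)/def2-TZVP, 7.5 kcal/mol: inside the allowance.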